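Let us draw what we have on the board: `c12N([C@@](C[CH:1]=[CH2:2])(Cc2cccc1)C1NCCN=1)C.c1c(F)ccc([C:6]#[N+:5][O-:4])c1>>c1(ccc(cc1)[C:6]1=[N:5][O:4][C@@H:1]([CH2:2]1)C[C@@]1(C2NCCN=2)Cc2c(N1C)cccc2)F`. In kind, the step is a cycloaddition of a nitrile oxide to a terminal alkene.

We take the left side slowly. In the substrate, C2 is the terminal methylene end of the alkene, and C1 is the alkene carbon that bears the side chain. That chain is a methylene group joined to a quaternary ring carbon, which belongs to a methylated indoline ring and also bears an imidazoline ring. In the fluorophenyl nitrile oxide, C6 bears the aryl ring and is triple-bonded to N5, and N5 is bonded to O4, with a formal positive charge on N5 and a formal negative charge on O4. On the right side, C2-C6 and C1-O4 form. Reading across the arrow, C2-C1 turns into a single bond and C6-N5 drops to a double bond. The product carries a new five-membered ring with the fluorophenyl group on it.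

Now we put ourselves beside somebody who has this drawing and nothing else. The forecaster had the structures, the bonds that change, the method and what was asked, but no number. The forecaster reasoned that C2-C6 should be the more advanced of the new bonds at the saddle point. The forecaster expected C1-O4 to be the longer distance there, because oxygen should be the less advanced end and the substituted carbon C1 should be harder to reach. The forecaster thought the alkene would get no electronic help beyond slight donation from its alkyl group. It reasoned that bending the linear nitrile oxide would cost energy and that this cost would make up much of the barrier. It also expected the large substrate to make contacts with the aryl ring and the dipole in the gas phase, and these contacts should bring the barrier down.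

Let us turn to the calculation and fix our terms. The zero is the separate molecules, in gas-phase electronic energy. Behind geometries and energies stands OrbMol v2 (a neural network potential). The potential imitates ωB97M-V with def2-TZVPD. Energies and geometries both include a correction from a small network trained on similar steps at the potential's target DFT level.

How high is the climb? The reactants face a 9.6 kcal/mol barrier. The blind forecast of 9.0 kcal/mol for the barrier ended up 0.6 kcal/mol too low. Next on the board goes a reaction energy that comes to -52.8 kcal/mol between the isolated, relaxed molecules of both sides. The path started from a single starting conformer.

Now we look inside the saddle point. Charges and Wiberg bond orders come from GFN2-xTB. The bonds that the reactants bring with them go up on the board now. The saddle point has a C2-C1 bond order of 1.68 at the transition state, a C6-N5 bond order of 2.06 and an N5-O4 bond order of 1.36.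

We come to the new carbon-carbon contact. Between the terminal carbon and the dipole carbon, the saddle point shows C2-C6 at 2.15 Å in the transition structure. The guess of 2.25 Å for C2-C6 was 0.10 Å too long. The same picture carries a C2-C6 bond order of 0.27. For comparison we write down a C2-C6 distance of 1.51 Å at the end of the path.

That leaves the carbon-oxygen contact, and here we take the product side for reference: we note C1-O4 measuring 1.45 Å at the end of the path. The saddle point has a C1-O4 bond order of 0.17 at the transition state and a C1-O4 distance of 2.35 Å at the transition state. The forecast of 2.40 Å for C1-O4 came out 0.05 Å too long. The drawing leaves out a hydrogen bond from a hydrogen on nitrogen of the substrate to O4, present at the start and at the saddle point.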